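What sits on or next to the reacting atoms? You can read it off the drawing: `C[c:2]1c(=O)o[cH:7][cH:8][cH:9]1.OC[C:6]#[CH:5]>>C[C@:2]12C(=O)O[C@H:7]([CH:8]=[CH:9]1)[CH:5]=[C:6]2CO`. The step drawn here, read from left to right, is a Diels-Alder reaction of a 2-pyrone with an alkyne. On the left you have a six-membered ring with one ring oxygen, bonded to C7 and to a carbonyl carbon. That carbonyl carbon is bonded to C2, so each end of the diene stands next to the ring's ester group: C2 directly, C7 through the ring oxygen. C2 carries a methyl group and C7 a hydrogen. And the partner? It is a terminal alkyne: C5 carries a hydrogen, C6 a hydroxymethyl group. Which bonds are new on the product side? C2-C6 forms and C7-C5 forms. Which are gone? No bond breaks. C2-C9 drops to a single bond, C8-C7 drops to a single bond, C9-C8 rises to a double bond and C6-C5 drops to a double bond. What do you have on the right? A bicyclic lactone, with C2 and C7 as bridgeheads joined by three two-atom bridges: the carbonyl carbon with the ring oxygen, C9 with C8, and C6 with C5. The hydroxymethyl group stands on C6, beside the methyl-bearing C2. All energies are electronic energies in the gas phase; by reaction energy is meant the difference between the separate, relaxed molecules of the two sides; only the level of the energy changes: the geometries are those of B3LYP-D3(BJ)/def2-SVP. At B3LYP-D3(BJ)/def2-SVP this step's reaction energy is -37.7 kcal/mol; at B3LYP-D3(BJ)/def2-TZVP it is -29.9 kcal/mol, a shift of +7.8 kcal/mol. In this class, with 389 steps counted, the median shift is +7.0 kcal/mol and eight of ten fall between +6.3 kcal/mol and +8.0 kcal/mol; among those counted, this step lies inside that span. As to a further step of the class, the reaction energy at B3LYP-D3(BJ)/def2-TZVP is estimated as the one at B3LYP-D3(BJ)/def2-SVP plus 7.0 kcal/mol, allowing 1.0 kcal/mol, as far as that span reaches from the median; such a margin covers the move from one level to the other and says nothing of the error left at the second. On this step: -37.7 kcal/mol plus 7.0 kcal/mol gives -30.7 kcal/mol; the value computed at B3LYP-D3(BJ)/def2-TZVP is -29.9 kcal/mol; the difference, 0.8 kcal/mol, is inside the margin. With the geometries unchanged, a better level, ωB97M-V/def2-TZVP, gives this step a reaction energy of -39.3 kcal/mol.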